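`O=[C:4]1[O:2][C@@H:3]2[CH:10]=[CH:6][C@@:9]1(C(F)(F)F)[C:5](C(F)(F)F)=[CH:7]2>>O=[C:4]=[O:2].FC(F)(F)[c:9]1[cH:6][cH:10][cH:3][cH:7][c:5]1C(F)(F)F`

`O=[C:4]1[O:2][C@H:3]2[CH:10]=[CH:6][C@:9]1(C(F)(F)F)[C:5](c1ccco1)=[CH:7]2>>O=[C:4]=[O:2].FC(F)(F)[c:9]1[cH:6][cH:10][cH:3][cH:7][c:5]1-c1ccco1`

One class holds both reactions shown: taken from left to right as drawn, either one is a retro-Diels-Alder loss of carbon dioxide from the bicyclic adduct of a 2-pyrone and an alkyne.

One group separates the two structures: C5 carries a trifluoromethyl group in the trifluoromethyl member and a 2-furyl group in the 2-furyl member. The left-hand side of each reaction is a single bicyclic ring ester. C3 and C9 are its bridgeheads, and three bridges join them: the ester bridge through O2 and C4, the bridge through C6 and C10, and the bridge through C5 and C7. The right-hand side of each reaction is two separate molecules, carbon dioxide and a substituted benzene.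

C9-C4 and C3-O2 break in both members, and these two are the bonds that are gone. No atoms that stand apart on the left-hand side are joined on the right-hand side. O2-C4 rises to a double bond in carbon dioxide. C9-C6, C9-C5, C10-C3 and C3-C7, drawn single on the left-hand side, gain double-bond character in the benzene ring. C6-C10 and C5-C7, drawn double on the left-hand side, are bonds of that ring on the right-hand side.

The changed group sits on C5 on both sides. C5 stands next to C9, an end of C9-C4, and two bonds from C3, an end of C3-O2, by way of C7.

The four reaction energies are electronic energies, computed for the gas phase; which member has the lower, that is the more negative, reaction energy is said only for differences above 1.0 kcal/mol; for both members the reaction energy is taken between the separate, relaxed molecules of the two sides, right-hand side less left-hand side; reactants and products keep the structures optimised at B3LYP-D3(BJ)/def2-SVP, at whichever level their energy is computed.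

For the reaction energy at M06-2X/def2-TZVP the calculation returns -49.8 kcal/mol for the trifluoromethyl member and -48.0 kcal/mol for the 2-furyl member: a difference of 1.8 kcal/mol, and the trifluoromethyl member lies lower.

Taken at ωB97M-V/def2-TZVP, the reaction energy is -47.0 kcal/mol in the trifluoromethyl member's case and -45.6 kcal/mol in the 2-furyl member's; the two differ by 1.4 kcal/mol, with the trifluoromethyl member the lower.

On paper, the 2-furyl member's reaction forwards and the trifluoromethyl member's backwards add up to an exchange, whose energy is the 2-furyl member's reaction energy less the trifluoromethyl member's.

The trifluoromethyl member's reaction energy shifts by +2.8 kcal/mol between M06-2X/def2-TZVP and ωB97M-V/def2-TZVP; the 2-furyl member's shifts by +2.4 kcal/mol; the difference reads +1.8 kcal/mol at M06-2X/def2-TZVP and +1.4 kcal/mol at ωB97M-V/def2-TZVP and so changes by 0.4 kcal/mol.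

For 326 pairs from 245 reactions of the class, this change of level shifts a reaction energy by 2.7 kcal/mol and the difference within a pair by 0.2 kcal/mol, median sizes; in eight pairs out of ten the difference changes by at most 0.3 kcal/mol; ranking is possible at M06-2X/def2-TZVP for 242 pairs: at ωB97M-V/def2-TZVP the ranking comes out the same in 228, opposite in none, too close to call in 14; this pair is part of that count.

If the pair is a new one of this class, the difference at ωB97M-V/def2-TZVP can be put equal to the one at M06-2X/def2-TZVP, a rule that is off by 0.3 kcal/mol or less eight times out of ten; the ranking is kept in 228 of 242 ranked pairs; single reaction energies are shifted at least twice as much, 2.7 kcal/mol against 0.2 kcal/mol in the median; agreement between the two settings is counted; the accuracy of either level is a separate matter.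

Carried over unchanged, this pair's difference would be off by 0.4 kcal/mol, outside the 0.3 kcal/mol allowed; at M06-2X/def2-TZVP as at ωB97M-V/def2-TZVP, the lower reaction energy belongs to the trifluoromethyl member.

How often such an estimate holds was counted on some computed cases of the class; for further cases it may hold less often.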